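The opening thought on seeing `N#C[C:3]1=[C:6](C2OCCO2)[C@@H:1]2O[C@H:2]1[CH:5]=[CH:7]2>>N#C[c:3]1[c:6](C2OCCO2)[cH:1]o[cH:2]1.[CH:7]#[CH:5]` goes to the two-carbon bridge of the bicycle and to the ring that stays behind. As drawn, from left to right, this step is a retro-Diels-Alder loss of an alkyne from a 7-oxanorbornadiene to a furan. In the drawn reactant, C1 and C2 are the bridgeheads, and the oxygen links them. C3 carries the cyano group and C6 carries the dioxolane ring, and these two ring carbons share one double bond of the reactant. C5 and C7 share the other double bond, and they are the two carbons that leave as acetylene, `[CH:7]#[CH:5]`. The bonds that break are C1-C7 and C2-C5. What remains is the furan `N#Cc1cocc1C1OCCO1`, with its cyano group and its dioxolane ring on neighbouring carbons.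

Neither substituent stands on C1, C2, C5 or C7. The forecaster reasoned that the two groups would therefore perturb the breaking bonds only slightly. It thought the cyano group would pull electron density toward C3 and somewhat weaken C2-C5 on that side. The acetal side was thought to be roughly neutral. The forecaster concluded that C1-C7 and C2-C5 should be nearly equal in length at the transition state, with C2-C5 marginally the longer of the two. The forecaster pictured the ring holding the oxygen bridge turning into the furan as the two-carbon bridge departs. On the height of the barrier, the forecaster expected the cyano group to lower it a little by stabilizing the developing furan. That effect should stay small, since the departing fragment would be a plain unsubstituted acetylene. The forecaster judged that the stretching of both bridge bonds would make the saddle point central.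

The calculation takes up the same questions in turn, beginning with the course of the path. The path runs in one stage. For the bridge bond on the side of the dioxolane ring, the optimised structures have C1-C7 at 1.55 Å at the reactant end of the path and C1-C7 at 2.17 Å at the transition state. The forecast of 2.20 Å for C1-C7 was 0.03 Å too long, which counts as a hit. On the side of the cyano group stand C2-C5 at 1.55 Å at the reactant end of the path and C2-C5 at 2.14 Å at the transition state. The forecast of 2.23 Å for C2-C5 was 0.09 Å too long, which counts as a hit.

Now the height of the climb. Unless something else is named, barriers are counted from the reactant at its lowest located minimum and given in free energy (low modes after Grimme, 1 atm), in the gas phase, at ωB97M-V/def2-TZVP//B3LYP-D3(BJ)/def2-SVP. The two sides of the drawn equation are separated by a reaction energy of 2.4 kcal/mol at ωB97M-V/def2-TZVP//B3LYP-D3(BJ)/def2-SVP in the gas phase, in free energy (low modes after Grimme, 1 atm), between the separate, relaxed molecules of the two sides. For the passage over the saddle point, the calculation gives a 39.4 kcal/mol barrier at ωB97M-V/def2-TZVP//B3LYP-D3(BJ)/def2-SVP in the gas phase, in free energy (low modes after Grimme, 1 atm), above the reactant at its lowest located minimum. The blind forecast of 28.0 kcal/mol for the barrier in free energy (low modes after Grimme, 1 atm) above the reactant at its lowest located minimum at ωB97M-V/def2-TZVP//B3LYP-D3(BJ)/def2-SVP in the gas phase was 11.4 kcal/mol too low.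

The electrons offer another measure of the same structure. By bond order is meant the Wiberg bond order in the IAO basis, by charge the IAO charge, at B3LYP-D3(BJ)/def2-SVP. The two breaking bonds stand at a C1-C7 bond order of 0.37 at the transition state and a C2-C5 bond order of 0.40. Within the ring that becomes the furan, the computed values include a C1-C6 bond order of 1.31, a C3-C2 bond order of 1.24 and a C6-C3 bond order of 1.43. The pair of carbons on their way out as acetylene shares a C5-C7 bond order of 2.49. At one of these two carbons the calculation has a charge of -0.16 e on C5 at the reactant end of the path and a charge of -0.21 e on C5 at the transition state. Its partner carries a charge of -0.15 e on C7 at the reactant end of the path and a charge of -0.21 e on C7 at the transition state. The bridgeheads stand at a charge of 0.08 e on C1 at the reactant end of the path and a charge of 0.06 e on C1 at the transition state, and at a charge of 0.09 e on C2 at the reactant end of the path and a charge of 0.07 e on C2 at the transition state.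

How far has each breaking bond come? C1-C7 stands at 62% of its change in bond order, and C2-C5 stands at 59% of its change in bond order. At the transition state, C1-C7 and C2-C5 are about equally far along, with a synchronicity of 0.97 at the transition state. The two breaking bonds have made 60% of their change in bond order on average at the transition state. The blind forecast that the transition state would be central does not hold: the saddle point is late.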